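At the reactant end of the path stands `[N-:7]=[N+:5]=[N:4][c:8]1[n:6]c(F)cs1`, a five-membered ring built from one sulfur, one nitrogen and three carbon atoms. Fluorine is attached to the ring carbon bonded to N6, and C8, the ring carbon between sulfur and N6, carries a chain of three nitrogen atoms: N4, N5 and N7. N4 is bonded to C8, N5 is the central atom of the chain with a formal positive charge, and N7 is the terminal atom with a formal negative charge. N6 and N7 share no bond in this structure. The step as drawn is `Fc1cs[c:8]([N:4]=[N+:5]=[N-:7])[n:6]1>>Fc1cs[c:8]2[n:4][n:5][n:7][n:6]12`. The step drawn here, read from left to right, is an azide-tetrazole ring closure.

On the right-hand side N7 is bonded to N6. N6-N7 forms, and it is the one bond that the drawing marks as new; no bond is marked as breaking. It closes a second five-membered ring, made up of C8, N4, N5, N7 and N6, fused to the sulfur-containing ring through C8-N6. The product, `Fc1cs[c:8]2[n:4][n:5][n:7][n:6]12`, holds four nitrogen atoms in that ring and keeps the fluorine on its carbon. The bond orders are of Wiberg's kind, in the IAO basis. C8-N4, single on the left as drawn, gains double-bond character.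

Energies are given in electronic energy at B3LYP-D3(BJ)/def2-SVP in the gas phase, unless something else is named, and a barrier is counted from the minimum at the reactant end of the path. Along the path the atoms to look at are N6 and N7, the pair that becomes the new bond. 26% into the stretch of the path in which the bonds change, the electronic energy at B3LYP-D3(BJ)/def2-SVP in the gas phase stands at 23.8 kcal/mol above the minimum at the reactant end of the path; N6-N7 is 2.17 Å long (bond order 0.23).

How high is the saddle point between the two ends? The calculation finds a barrier in electronic energy above the minimum at the reactant end of the path at B3LYP-D3(BJ)/def2-SVP in the gas phase that comes to 27.5 kcal/mol. Beside it stands a barrier in electronic energy above the minimum at the reactant end of the path at ωB97M-V/def2-TZVP//B3LYP-D3(BJ)/def2-SVP in the gas phase that comes to 24.9 kcal/mol. Where does the transition state lie? The transition state lies at 56% of the stretch of the path in which the bonds change. How far has the bond change come at that point? Judged by how far the bond change has come at the transition state, 45% (under 40% early, over 60% late), the transition state is central; the per cent of the stretch says where it lies on the way, which is another measure. The path runs in one stage. At what place in the stretch does the change in N6-N7 reach its midpoint? N6-N7 reaches half of its change at 60% of the stretch of the path in which the bonds change.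

The atoms to inspect are again N6 and N7, now on the product side of the saddle point. 97% into the stretch of the path in which the bonds change, the electronic energy at B3LYP-D3(BJ)/def2-SVP in the gas phase stands at 17.4 kcal/mol above the minimum at the reactant end of the path; N6-N7 is 1.43 Å long (bond order 1.08). At 97% of that stretch the path is not yet at its end: the energy there lies 3.7 kcal/mol above the minimum at the product end of the path. The step carries a 13.7 kcal/mol reaction energy in electronic energy between the minima at the two ends of the path at B3LYP-D3(BJ)/def2-SVP in the gas phase.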